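The groups around the reacting atoms can be read straight from `CO[C@@:5]12[CH:9]=[CH:2][C@@H:10]([O:7][C:11]1=O)[C:1](C)=[CH:6]2>>CO[c:5]1[cH:9][cH:2][cH:10][c:1](C)[cH:6]1.O=[C:11]=[O:7]`. The bridgehead C5 carries a methoxy group and is bonded to the carbonyl carbon C11. The other bridgehead, C10, carries the ring oxygen O7, which is bonded to C11 in turn. Next to C10 stands C1 with its methyl group. The reactant draws its two ring double bonds between C9 and C2 and between C1 and C6. The step drawn here, read from left to right, is a retro-Diels-Alder loss of carbon dioxide from the bicyclic adduct of a 2-pyrone and an alkyne. Two bonds break, C5-C11 and C10-O7. The atoms C11 and O7 leave with the carbonyl oxygen as `O=C=O`, and the remaining carbons stay behind as the ring of `COc1cccc(C)c1`.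

Two quantities have to be known: how high the climb is and where the step ends. From the structures alone, the forecaster reasoned that the new benzene ring and the carbon dioxide molecule should release a great deal of energy. It reasoned that release of the bicyclic framework should favour the products too. It concluded that the reaction should be strongly downhill. The forecaster reasoned that the methoxy group on C5 should stabilise the positive character developing there as C5-C11 lengthens. It expected that group to bring the barrier down.

Any height needs a convention, and here unless something else is named, barriers are counted from the reactant at its lowest located minimum and given in electronic energy, in the gas phase, at ωB97M-V/def2-TZVP//B3LYP-D3(BJ)/def2-SVP. So how high is the climb? The calculation finds an 18.0 kcal/mol barrier in electronic energy above the reactant at its lowest located minimum at ωB97M-V/def2-TZVP//B3LYP-D3(BJ)/def2-SVP in the gas phase. The blind forecast of 24.0 kcal/mol for the barrier in electronic energy above the reactant at its lowest located minimum at ωB97M-V/def2-TZVP//B3LYP-D3(BJ)/def2-SVP in the gas phase came out 6.0 kcal/mol too high.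

Does the start of the count matter? The path has a reactant end of its own, and there the count yields an 18.0 kcal/mol barrier in electronic energy above the minimum at the reactant end of the path at ωB97M-V/def2-TZVP//B3LYP-D3(BJ)/def2-SVP in the gas phase.

How much hangs on the level of theory? With the saddle point and the minima on both sides kept as optimised at B3LYP-D3(BJ)/def2-SVP, the barrier in electronic energy above the reactant at its lowest located minimum in the gas phase comes to 13.1 kcal/mol at B3LYP-D3(BJ)/def2-SVP, 17.8 kcal/mol at M06-2X/6-311+G(d,p), 18.0 kcal/mol at ωB97X-D/def2-SVP and 18.0 kcal/mol at ωB97M-V/def2-TZVP. Taking the shifts one at a time, with B3LYP-D3(BJ)/def2-SVP as the reference, M06-2X/6-311+G(d,p)//B3LYP-D3(BJ)/def2-SVP gives a barrier, counted from the reactant at its lowest located minimum, that is 4.7 kcal/mol higher, in electronic energy in the gas phase. Next, with B3LYP-D3(BJ)/def2-SVP as the reference, ωB97X-D/def2-SVP//B3LYP-D3(BJ)/def2-SVP gives a barrier, counted from the reactant at its lowest located minimum, that is 4.9 kcal/mol higher, in electronic energy in the gas phase.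

Does a surrounding medium change the count? The barrier, counted from the reactant at its lowest located minimum, moves by 1.0 kcal/mol on the way from the gas phase into a conductor-like polarizable continuum model of acetonitrile, at B3LYP-D3(BJ)/def2-SVP, in electronic energy: the two values count as about the same. With the other model of that solvent, the barrier, counted from the reactant at its lowest located minimum, moves by 0.9 kcal/mol on the way from the gas phase into the SMD (solvation model based on density) continuum model of acetonitrile, at B3LYP-D3(BJ)/def2-SVP, in electronic energy: the two values count as about the same. Turning to a second solvent, the barrier, counted from the reactant at its lowest located minimum, moves by 0.5 kcal/mol on the way from the gas phase into a conductor-like polarizable continuum model of toluene, at B3LYP-D3(BJ)/def2-SVP, in electronic energy: the two values count as about the same. With its other model, the barrier, counted from the reactant at its lowest located minimum, moves by 0.6 kcal/mol on the way from the gas phase into the SMD (solvation model based on density) continuum model of toluene, at B3LYP-D3(BJ)/def2-SVP, in electronic energy: the two values count as about the same.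

Where does the step lead? The path ends at a reaction energy of -51.4 kcal/mol in electronic energy between the minima at the two ends of the path at ωB97M-V/def2-TZVP//B3LYP-D3(BJ)/def2-SVP in the gas phase. The geometries themselves carry a reaction energy of -57.5 kcal/mol in electronic energy between the minima at the two ends of the path at B3LYP-D3(BJ)/def2-SVP in the gas phase. The separate molecules give a reaction energy of -47.5 kcal/mol in electronic energy between the separate, relaxed molecules of the two sides at ωB97M-V/def2-TZVP//B3LYP-D3(BJ)/def2-SVP in the gas phase. The blind forecast of -65.0 kcal/mol for the reaction energy in electronic energy between the separate, relaxed molecules of the two sides at ωB97M-V/def2-TZVP//B3LYP-D3(BJ)/def2-SVP in the gas phase came out 17.5 kcal/mol too low.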